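`C[S:8]Cc1ccc(F)cc1.COC(=O)[CH2:2][Br:4]`

Notes to self on what "the barrier" means for one saddle point. Start with the drawing. S8 is a neutral sulfide sulfur with two carbon neighbours: a methyl group and a benzylic methylene, whose ring bears fluorine opposite that methylene. C2 is a methylene with two neighbours of its own: the carbonyl carbon of the methyl ester group and Br4. The step as drawn: `C[S:8]Cc1ccc(F)cc1.COC(=O)[CH2:2][Br:4]>>COC(=O)[CH2:2][S@@+:8](C)Cc1ccc(F)cc1.[Br-:4]`. The step drawn here, read from left to right, is a bimolecular alkylation of a sulfide by an alkyl halide to a sulfonium salt. Two bonds change: S8-C2 forms and C2-Br4 breaks. On the right, the sulfur has three carbon neighbours and a formal positive charge, and the bromine stands alone as bromide with a formal negative charge.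

Questions to keep apart. How high is the barrier? Counted from where? What happens to that height on the same geometries at other levels of theory? What does the choice of continuum do to it? And where does the step end?

Unless something else is named, an energy here is an electronic energy at ωB97M-V/def2-TZVP on geometries from B3LYP-D3(BJ)/ma-def2-SVP (with p functions on hydrogen) in a conductor-like polarizable continuum model of acetonitrile, and a barrier is counted from the separated molecules; the geometries were optimised in that medium too. With that convention, the calculation gives a barrier of 15.5 kcal/mol in electronic energy above the separated molecules at ωB97M-V/def2-TZVP//B3LYP-D3(BJ)/ma-def2-SVP (with p functions on hydrogen) in a conductor-like polarizable continuum model of acetonitrile.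

That is one correct number for this saddle point, and there are others. The same saddle point also stands at a barrier of 19.5 kcal/mol in electronic energy above the complex of the two partners at ωB97M-V/def2-TZVP//B3LYP-D3(BJ)/ma-def2-SVP (with p functions on hydrogen) in a conductor-like polarizable continuum model of acetonitrile. At the level of the geometries, the two zeros compare like this: counted from the complex of the two partners the barrier in electronic energy at B3LYP-D3(BJ)/ma-def2-SVP (with p functions on hydrogen) in a conductor-like polarizable continuum model of acetonitrile is 5.4 kcal/mol higher than counted from the separated molecules. Keep basis-set superposition in mind: with a double-zeta basis, partners that sit close use each other's basis functions, so the complex and the saddle point both come out a few kcal/mol too low relative to the separated molecules.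

Now keep the structures and change only the method. On the geometries optimised at B3LYP-D3(BJ)/ma-def2-SVP (with p functions on hydrogen), the saddle point's and those of the minima on both sides, the barrier in electronic energy above the separated molecules in a conductor-like polarizable continuum model of acetonitrile comes to 7.1 kcal/mol at B3LYP-D3(BJ)/ma-def2-SVP (with p functions on hydrogen), 7.2 kcal/mol at B3LYP-D3(BJ)/def2-TZVP, 10.6 kcal/mol at PBE0-D3(BJ)/def2-TZVP and 15.5 kcal/mol at ωB97M-V/def2-TZVP.

The continuum comes last, with each case compared against no continuum at all. For the first of three media, going from the gas phase to a conductor-like polarizable continuum model of dichloromethane at B3LYP-D3(BJ)/ma-def2-SVP (with p functions on hydrogen), both on the geometries optimised in a conductor-like polarizable continuum model of acetonitrile, in electronic energy, lowers the barrier, counted from the separated molecules, by 5.8 kcal/mol. For the second, the medium of the geometries, going from the gas phase to a conductor-like polarizable continuum model of acetonitrile at B3LYP-D3(BJ)/ma-def2-SVP (with p functions on hydrogen), both on the geometries optimised in a conductor-like polarizable continuum model of acetonitrile, in electronic energy, lowers the barrier, counted from the separated molecules, by 6.6 kcal/mol. For the third, going from the gas phase to a conductor-like polarizable continuum model of water at B3LYP-D3(BJ)/ma-def2-SVP (with p functions on hydrogen), both on the geometries optimised in a conductor-like polarizable continuum model of acetonitrile, in electronic energy, lowers the barrier, counted from the separated molecules, by 6.8 kcal/mol.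

Last question: where does the step lead? The step has a -5.3 kcal/mol reaction energy in electronic energy between the minima at the two ends of the path at ωB97M-V/def2-TZVP//B3LYP-D3(BJ)/ma-def2-SVP (with p functions on hydrogen) in a conductor-like polarizable continuum model of acetonitrile. It also has a -5.8 kcal/mol reaction energy in electronic energy between the minima at the two ends of the path at B3LYP-D3(BJ)/ma-def2-SVP (with p functions on hydrogen) in a conductor-like polarizable continuum model of acetonitrile.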